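`CC(=O)O/[CH:6]=[CH:5]/[CH:8]=[CH2:9].C[C:4](c1ccccc1)=[S:1]`

The ring of atoms in which the bonds change runs through C6, C5, C8, C9, S1 and C4, six atoms drawn from two molecules: `CC(=O)O/[CH:6]=[CH:5]/[CH:8]=[CH2:9].C[C:4](c1ccccc1)=[S:1]>>CC(=O)O[C@H:6]1[CH:5]=[CH:8][CH2:9][S:1][C@:4]1(C)c1ccccc1`. The step drawn here, read from left to right, is a hetero-Diels-Alder reaction of a diene with a thiocarbonyl compound. On the left stand two separate molecules. One is a conjugated diene, a chain of four carbons with double bonds between C6 and C5 and between C8 and C9, and a single bond C5-C8 between them; the double bond at C6 is drawn with E geometry. The other is a thiocarbonyl compound, and its reacting unit is the double bond C4-S1. On the right stands a single molecule, a six-membered ring made up of one sulfur atom, S1, and five carbons. Two bonds are new on this side. C6-C4 forms between one end of the diene and the thiocarbonyl carbon, and C9-S1 forms between the other end of the diene and the sulfur. No atom parts from another outright; three double bonds are gone instead. C4-S1, C6-C5 and C8-C9 each drop to a single bond, and C5-C8 rises to a double bond. Of the reacting atoms, C6 bears an acetoxy group, attached through oxygen, and C4 bears a methyl and a phenyl group. C9 is a methylene end, and S1 carries no substituent. In the product, C6 and C4 are neighbouring stereocentres, each drawn with a defined configuration. A reaction energy here is the product side's energy less the reactant side's, taken between the separate, relaxed molecules of the two sides; the class is one in which two molecules become one; everything here is at B3LYP-D3(BJ)/def2-SVP in the gas phase, the geometries and harmonic frequencies too; free energies are for ideal gases at 298.15 K, each species at 1 atm; the entropy term of a correction is minus that temperature times the change of entropy, so a loss of entropy gives it a plus sign. A correction of +18.9 kcal/mol leads from this step's reaction energy of -32.4 kcal/mol in electronic energy to -13.5 kcal/mol in free energy. By itself the entropy term is +16.1 kcal/mol: of two molecules' translation and rotation only one molecule's is left in the product; the remaining +2.8 kcal/mol of the correction comes from zero-point energy and thermal enthalpy. Across all classes, over 30,148 computed steps in which two molecules become one (none larger than 28 non-hydrogen atoms), +18.1 kcal/mol is the median correction, and from +16.0 kcal/mol to +19.8 kcal/mol lie four in five; a step of an unknown class can go by the rule by the count of molecules: add 18.1 kcal/mol to its electronic reaction energy, with a margin of 2.1 kcal/mol. That margin comes from the classes counted, most of them cycloadditions, and does not hold for every class: many steps that join two molecules add only about 15 kcal/mol. Among 160 counted steps of this class the median correction is +17.9 kcal/mol; +16.9 kcal/mol to +18.9 kcal/mol holds four in five; this step's own correction lies at the upper end of that range. With the class known, add 17.9 kcal/mol to a further step's electronic reaction energy to get the one in free energy, with a margin of 1.0 kcal/mol, and at least four in five of the counted corrections lie that near the median; it is the correction's spread that the margin measures: how accurate the reaction energy is at this level is another matter. For this step the count of molecules alone leads to -14.3 kcal/mol, the calculation to -13.5 kcal/mol: a gap of 0.8 kcal/mol, inside the count's margin of 2.1 kcal/mol. With the class known, -32.4 kcal/mol plus 17.9 kcal/mol comes to -14.5 kcal/mol, which leaves 1.0 kcal/mol to the computed -13.5 kcal/mol, inside the class's margin of 1.0 kcal/mol; on this step the rule by the count of molecules is the closer of the two.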